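Groups off the drawing, to start: `Fc1ccc([N:7]=[N+:8]=[N-:4])cc1.CS(=O)(=O)[C:1](C)=[CH2:3]>>CS(=O)(=O)[C@:1]1(C)[N:4]=[N:8][N:7](c2ccc(F)cc2)[CH2:3]1`. C1 carries the methylsulfonyl group and a methyl group, C3 is a bare methylene end, and the two are joined by the double bond of `[CH2:3]=[C:1](C)S(C)(=O)=O`. In the azide `[N-:4]=[N+:8]=[N:7]c1ccc(F)cc1` the chain runs N7, N8, N4. N7 carries the aryl ring, and the terminal N4 carries no group at all. Two bonds form, N7-C3 and N4-C1, while C3-C1 drops to a single bond and N7-N8 does too. The product is a five-membered ring.

The one change: the second member has the 3-cyanophenyl group on N7, as in `N#Cc1cccc([N:7]=[N+:8]=[N-:4])c1`. The changed group sits directly on an atom that gains a bond. The fluorine and the cyano group stand out on the ring, para and meta to N7. The sulfone partner is identical in both members.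

What should a ring substituent do from out there? The forecaster pictured the azide as the electron-giving partner and the sulfonyl alkene as the acceptor. It reasoned that a meta cyano group would pull the azide's filled orbitals down and weaken that interaction. A para fluorine was thought to leave the azide's donor ability roughly as in the plain aryl azide. The forecaster reasoned that the effect would be attenuated on its way through the ring. The 4-fluorophenyl azide should then have the lower barrier, with the 3-cyanophenyl azide above it.

What follows is electronic energy at ωB97M-V/def2-TZVP on geometries from B3LYP-D3(BJ)/def2-SVP in the gas phase, with each barrier counted from the separated molecules, wherever nothing else is named. The order of the two members: the blind forecast that the 4-fluorophenyl member would have the lower barrier holds: the barrier in electronic energy above the separated molecules at ωB97M-V/def2-TZVP//B3LYP-D3(BJ)/def2-SVP in the gas phase for the 4-fluorophenyl member, 16.9 kcal/mol, is lower than that for the 3-cyanophenyl member, 18.5 kcal/mol. The barrier in electronic energy above the separated molecules at ωB97M-V/def2-TZVP//B3LYP-D3(BJ)/def2-SVP in the gas phase of the 3-cyanophenyl member lies 1.6 kcal/mol above that of the 4-fluorophenyl member. The blind forecast of 1.5 kcal/mol for the gap by which the 4-fluorophenyl member would lie below the other, both barriers taken in electronic energy above the separated molecules at ωB97M-V/def2-TZVP//B3LYP-D3(BJ)/def2-SVP in the gas phase, came out 0.1 kcal/mol too small, which counts as a hit.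

Now the two saddle points. Charges are IAO charges and bond orders are Wiberg bond orders in the IAO basis, at B3LYP-D3(BJ)/def2-SVP. N7-C3 is the bond on the changed atom. The calculation has an N7-C3 distance of 2.11 Å at the transition state of the 4-fluorophenyl member, beside an N7-C3 distance of 2.14 Å at the transition state of the 3-cyanophenyl member. Now the other end of the azide, and the reacting atoms as a set: the two members are about the same in the N4-C1 distance, the charge on N7, the charge on N4, the charge on C3 and the charge on C1, all at the transition state.

Each member on its own comes next. In the fluorine case, N4-C1 at the transition state of the 4-fluorophenyl member, 2.18 Å, is longer than N7-C3, 2.11 Å. N7-C3 and N4-C1 are about equally far along at the transition state of the 4-fluorophenyl member. Over to the cyano case: N7-C3 at the transition state of the 3-cyanophenyl member, 2.14 Å, is shorter than N4-C1, 2.19 Å. N7-C3 and N4-C1 are about equally far along at the transition state of the 3-cyanophenyl member. On position along the path, the transition state is early in both members.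

The step ends at the ring products `C[C@]1(S(C)(=O)=O)CN(c2ccc(F)cc2)N=N1` and `C[C@]1(S(C)(=O)=O)CN(c2cccc(C#N)c2)N=N1`. For where they lie, the reaction energy in electronic energy between the separate, relaxed molecules of the two sides at ωB97M-V/def2-TZVP//B3LYP-D3(BJ)/def2-SVP in the gas phase for the 4-fluorophenyl member, -32.4 kcal/mol, and that for the 3-cyanophenyl member, -32.8 kcal/mol, are about the same. One last pair of barriers to keep beside the others: the barrier in electronic energy above the separated molecules at B3LYP-D3(BJ)/def2-SVP in the gas phase for the 3-cyanophenyl member, 11.7 kcal/mol, is higher than that for the 4-fluorophenyl member, 10.2 kcal/mol.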